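How high is the barrier of the step `C(COc1c(C(C)(C)C)cccc1)(N(c1cnc(c[c:9]1)O)C[CH:3]=[CH2:6])=O>>CC(C)(C)c1ccccc1OCC(=O)N1C[C@H:3]([CH2:6])[c:9]2cc(O)ncc21`? What happens here is a closure of a five-membered ring by an aryl radical at an allyl group. The drawn reactant has its radical centre on C9, a carbon of the six-membered aromatic ring that contains one nitrogen atom and bears the hydroxyl group. The neighbouring ring carbon carries the amide nitrogen, and that nitrogen holds the allyl group, whose inner alkene carbon is C3 and whose terminal carbon is C6. The same nitrogen also bears the acyl chain, which runs through an ether oxygen to a phenyl ring with a tert-butyl group. The product has a five-membered ring fused to the aromatic ring. One bond forms, and C3-C9 is that new bond. C6-C3 becomes single, and the product carries its radical centre on C6, a methylene carbon attached to the new ring. Two questions open here: how far apart do C3 and C9 stand at the transition state, and how far has C6-C3 stretched there? The transition state has a C3-C9 separation of 2.27 Å at the transition state, set against a C3-C9 distance of 1.51 Å at the product end of the path. For the alkene bond, the optimised structures have C6-C3 measuring 1.32 Å in the path's first minimum, a C6-C3 distance of 1.35 Å at the saddle point and a C6-C3 distance of 1.48 Å at the path's product end. What remains is the energy. The structures and energies were computed with a neural network potential named OrbMol v2. On energies, numbers mean gas-phase free energy (low modes treated after Grimme, 298 K, 1 atm), counted from the reactant-side minimum. How high is the climb to this transition state? The step carries a 3.9 kcal/mol barrier. And where does the step finish? The calculation assigns it a -31.7 kcal/mol reaction energy, from the first minimum to the last. A single starting conformer lies behind the barrier. The potential aims to copy ωB97M-V in def2-TZVPD.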